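Note to self: start with the groups at the reacting atoms in `COB(OC)[C@@H]1[C@@H](C)[C@H:2]2[C:5](=O)[O:4][C@@H:1]1[CH:9]=[CH:3]2>>O=[C:5]=[O:4].COB(OC)[C@@H]1[C@@H](C)[CH:2]=[CH:3][CH:9]=[CH:1]1`. C1 bears O4 and one hydrogen, and one of its ring neighbours carries the dimethoxyboryl group. C2 bears the carbonyl carbon C5 and one hydrogen, and one of its ring neighbours carries a methyl group. The boron-bearing carbon and the methyl-bearing carbon are bonded to each other, with one hydrogen on each. C1 is also bonded to C9 and C2 to C3, and C3-C9 is the drawn double bond, with one hydrogen on each of its carbons.

The step drawn here, read from left to right, is a retro-Diels-Alder loss of carbon dioxide from the bicyclic adduct of a 2-pyrone and an alkene.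

The reactant is a bicyclic lactone with C1 and C2 as its bridgeheads. Three two-atom bridges run between them: O4 and C5 with the carbonyl, C9 and C3 with the alkene, and the pair of carbons with the boron and the methyl. Any two of these bridges make a six-membered ring. Two bonds break, C2-C5 and C1-O4, and that removes the whole lactone bridge. C5 keeps its carbonyl oxygen, and O4-C5 rises to a double bond, which gives carbon dioxide. The other product is a six-membered carbon ring with a diene in it: C2-C3 and C9-C1 each rise to a double bond, and C3-C9 drops to a single bond between them. C1 now bears one hydrogen and no oxygen, and C2 bears one hydrogen and no carbonyl carbon.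

Both barriers are electronic energies in the gas phase, counted from the reactant at its lowest located minimum, on geometries from B3LYP-D3(BJ)/def2-SVP. -0.3 kcal/mol: by so much this step's barrier moves from B3LYP/def2-SVP, 30.4 kcal/mol, to B3LYP-D3(BJ)/def2-SVP, 30.1 kcal/mol. Over 244 steps of the class, computed alike, that change has a median of -0.3 kcal/mol; its middle eight tenths run from -0.7 kcal/mol to +0.2 kcal/mol: this step lies inside that span. A small median move, -0.3 kcal/mol: the allowance is what to mind; take the barrier at B3LYP/def2-SVP of a next step computed alike and add the median of its class; the barrier at B3LYP-D3(BJ)/def2-SVP should lie within 0.5 kcal/mol of that: of the steps counted, eight of ten or more bear that out. Taken as it is, this step's barrier at B3LYP/def2-SVP misses the one at B3LYP-D3(BJ)/def2-SVP by 0.3 kcal/mol; once the median is added the distance is 0.0 kcal/mol (the sum: 30.1 kcal/mol): within the allowance. This step belongs to the 244 steps counted. B3LYP-D3(BJ)/def2-SVP puts this step's barrier too low: on the same geometries ωB97M-V/def2-TZVP gives 37.4 kcal/mol.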